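Which groups sit at the reacting atoms? Read them off the drawing: `C[Si](C)(C)C[C@H:3]1[CH2:6][CH2:4][C:7]1=O>>C[Si](C)(C)C[CH:3]=[CH2:6].O=[C:7]=[CH2:4]`. The step drawn here, read from left to right, is a [2+2] cycloreversion of a cyclobutanone to a ketene and an alkene. On the left you have one molecule, `C[Si](C)(C)C[C@H:3]1[CH2:6][CH2:4][C:7]1=O`, a cyclobutanone with a single substituent on its ring. You find the carbonyl oxygen on C7, and C7 is joined to C3 and C4 in the ring. C3 carries one hydrogen and a methylene group, and that methylene leads to a silicon atom with three methyl groups. C4 and C6 are ring methylenes with two hydrogens each. C3 is also the one stereocentre of the drawing. And on the right? You have two separate molecules: the alkene `[CH2:6]=[CH:3]C[Si](C)(C)C` and the ketene `[CH2:4]=[C:7]=O`. Which bonds are gone? C4-C6 breaks and C3-C7 breaks, and the ring is gone with them. Which bonds are new? C4-C7 rises to a double bond, and C6-C3 rises to a double bond. The ketene is built from C7, with its oxygen, and C4, now a methylene end. The alkene has C6 as its methylene end and C3 as its inner carbon, which bears the silicon-carrying methylene and one hydrogen and is a stereocentre no longer. All energies are electronic energies in the gas phase; only the level of the energy changes: the geometries are those of B3LYP-D3(BJ)/def2-SVP; reaction energies are differences between the separate, relaxed molecules of the two sides. This step's reaction energy reads 27.7 kcal/mol at B3LYP-D3(BJ)/def2-SVP and 19.7 kcal/mol at B3LYP-D3(BJ)/def2-TZVP, a shift of -8.0 kcal/mol. Over 53 counted steps of this class, the shift has its median at -6.6 kcal/mol; -7.3 kcal/mol to -6.1 kcal/mol holds eight of ten; this step, one of those counted, lies under that span. For a further step of this class, the estimate of the reaction energy at B3LYP-D3(BJ)/def2-TZVP is the value at B3LYP-D3(BJ)/def2-SVP less 6.6 kcal/mol, usually to within 0.7 kcal/mol, that span's farthest reach from its median; the margin tells how well the one level can stand in for the other in this class, not how accurate either is. On this step: 27.7 kcal/mol less 6.6 kcal/mol gives 21.1 kcal/mol, where B3LYP-D3(BJ)/def2-TZVP gives 19.7 kcal/mol; the difference, 1.4 kcal/mol, is outside the margin.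

How often such an estimate holds was counted on some computed cases of the class; for further cases it may hold less often.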